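Take `C[B:9](C)[CH2:1]/[CH:2]=[CH:8]/Cl>>C[B:9](C)[C@H:8](Cl)[CH:2]=[CH2:1]`: the bond to be made is B9-C8 and the bond to be broken is B9-C1. The step drawn here, read from left to right, is a 1,3-borotropic shift of an allylboron compound.

The reactant, `C[B:9](C)[CH2:1]/[CH:2]=[CH:8]/Cl`, is a neutral borane with three groups on boron. B9 carries two methyl groups and a chain of three carbons, attached through C1, a methylene carbon. C1 is joined to C2 by a single bond, and C2 is joined to C8 by a double bond. C2 and C8 each carry one hydrogen, and C8 also carries a chlorine, so the chain is a chloroalkene at its far end. The double bond is drawn with C1 and the chlorine on opposite sides. Reading along the chain, boron stands at one end and the chlorine at the other. Neither molecule in the drawing contains a ring, and both are uncharged.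

As B9 changes its carbon partner, the chain has to change as well. In the same step, C1-C2 rises to a double bond and C2-C8 drops to a single bond. The two methyl groups stay on boron, the chlorine and the hydrogen stay on C8, and C2 keeps its hydrogen.

The product, `[CH2:1]=[CH:2][C@@H:8](Cl)[B:9](C)C`, has a terminal double bond between C1 and C2, with C1 now a methylene end that carries no boron. C8 is now a stereocentre drawn in one configuration, bearing boron, chlorine, hydrogen and the new vinyl group through C2.

Electronic energies in the gas phase, barriers from the reactant at its lowest located minimum; both levels on geometries from B3LYP-D3(BJ)/def2-SVP. 13.1 kcal/mol at M06-2X/def2-TZVP, 14.6 kcal/mol at ωB97M-V/def2-TZVP: this step's barrier moves by +1.5 kcal/mol between the two. Eight of ten of the 131 steps of its class computed alike show a move between +1.2 kcal/mol and +1.8 kcal/mol, with a median of +1.5 kcal/mol: this step lies inside that span. In eight of ten or more of these steps the class's median, added to the barrier at M06-2X/def2-TZVP, gave the barrier at ωB97M-V/def2-TZVP to within 0.3 kcal/mol: on a next step of the class computed alike allow for that much. On this step itself 13.1 kcal/mol with the median added gives 14.6 kcal/mol, 0.0 kcal/mol from the 14.6 kcal/mol at ωB97M-V/def2-TZVP: within that allowance; taken as it is, the barrier at M06-2X/def2-TZVP misses that at ωB97M-V/def2-TZVP by 1.5 kcal/mol; this step is one of the 131 steps counted.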